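`CC(C)O/[CH:9]=[CH:3]\[CH2:4][O:8][C:7]#[N:6]>>CC(C)O[C@@H:9]([CH:3]=[CH2:4])[N:6]=[C:7]=[O:8]`

`Clc1ccc(/[CH:9]=[CH:3]\[CH2:4][O:8][C:7]#[N:6])cc1>>Clc1ccc([C@H:9]([N:6]=[C:7]=[O:8])[CH:3]=[CH2:4])cc1`

Read from left to right, both reactions drawn here are of one class: each is a [3,3]-sigmatropic rearrangement of an allylic cyanate or thiocyanate to an isocyanate or isothiocyanate.

The isopropoxy member and the 4-chlorophenyl member share one reacting chain of six atoms: C9, C3, C4, O8, C7 and N6. In each reactant, C9 and C3 are joined by a double bond, C4 is a methylene carbon bonded to C3 and O8, and O8 carries the cyano group, with C7 triply bonded to N6. In both reactions, the new bond N6-C9 forms and O8-C4 breaks in the same step, and the reacting atoms form a ring of six atoms at the transition state. Within the chain, C3-C9 drops to a single bond and C4-C3 rises to a double bond. C7-O8 also rises to a double bond, while N6-C7 changes from a triple to a double bond. The one group that is changed stands directly on C9, an atom that gains a bond: the isopropoxy member has an isopropoxy group attached through its oxygen, and the 4-chlorophenyl member has a 4-chlorophenyl ring attached through a ring carbon. Each product is an isocyanate in which C9 bears the changed group, a hydrogen, N6 of the isocyanate unit N6, C7, O8, and C3, the inner carbon of a terminal alkene ending at C4.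

The geometries come from B3LYP-D3(BJ)/def2-SVP for both levels; gaps of 1.0 kcal/mol or less are left uncalled; a barrier means, for both members, the height above the reactant at its lowest located minimum; the barriers are told in electronic energy, in the gas phase.

At B3LYP-D3(BJ)/def2-SVP the barrier is 9.3 kcal/mol for the isopropoxy member and 14.4 kcal/mol for the 4-chlorophenyl member; between the two lies a gap of 5.1 kcal/mol, the isopropoxy member being the lower.

For the isopropoxy member the barrier at ωB97M-V/def2-TZVP is 13.1 kcal/mol, for the 4-chlorophenyl member it is 19.2 kcal/mol; the isopropoxy member's is the lower by 6.1 kcal/mol.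

The barriers move by +3.8 kcal/mol for the isopropoxy member and by +4.8 kcal/mol for the 4-chlorophenyl member between B3LYP-D3(BJ)/def2-SVP and ωB97M-V/def2-TZVP; with its sign, as the 4-chlorophenyl member's barrier less the isopropoxy member's, the gap reads +5.1 kcal/mol and then +6.1 kcal/mol: a move of 1.0 kcal/mol.

Across 206 counted pairs of 148 reactions in this class, by size, the median move is 5.0 kcal/mol for a barrier and 0.7 kcal/mol for a gap, and eight gaps of ten move by 1.5 kcal/mol or less; 141 of the pairs have a gap that is called at B3LYP-D3(BJ)/def2-SVP: at ωB97M-V/def2-TZVP the order is kept in 126 of these, turned round in none and too close to call in 15; the count holds this pair too.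

Should a further pair of this class come up, the gap at B3LYP-D3(BJ)/def2-SVP carries over to ωB97M-V/def2-TZVP as it is, within 1.5 kcal/mol in eight cases of ten; a barrier by itself moves by 5.0 kcal/mol in the median, at least twice as far as a gap (0.7 kcal/mol); none of these numbers says how accurate either level is.

Worked on this pair: a move of 1.0 kcal/mol, within the 1.5 kcal/mol that eight of ten keep; and the order stands: the lower barrier is the isopropoxy member's at B3LYP-D3(BJ)/def2-SVP and at ωB97M-V/def2-TZVP.

How often such an estimate holds was counted on some computed cases of the class; for further cases it may hold less often.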